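The forecaster pictured a relay on seeing the two structures, with one hydrogen passing from carbon to carbon and another passing from nitrogen to oxygen. I want the atoms straight before I follow that thought. Partner A is `[CH3:4][NH:5]C(C)(N)N`, which bears H4, C4, N5 and H5, and partner B is `[CH2:1]=[O:2]`, which bears C1 and O2. In partner A, N5 carries H5 and the methyl carbon C4, and C4 carries H4. N5 is also joined to a carbon that bears a methyl group and two amino groups. In partner B, C1 is doubly bonded to O2. H4 must go to C1 and H5 must go to O2. C1-H4 and O2-H5 form. C4-H4 and N5-H5 break. C4-N5 rises to a double bond and C1-O2 drops to a single bond. C1, O2, H5, N5, C4 and H4 make a ring of six atoms at the transition state.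

Now I follow the forecaster's reasoning step by step. The forecaster reasoned that the lone pair on N5 should push electron density into C4-H4. It reasoned that this push should make H4 hydridic. It thought that the carbonyl carbon should pull H4 in. It assumed that O2 should take H5 as a base. The forecaster thought the two amino groups should lower the barrier somewhat. It also reasoned that they should make N5 a weaker donor. The forecaster expected the step to be uphill, since C1-O2 and N5-H5 would be traded for O2-H5 and a weaker C4-N5 double bond. It reasoned that an uphill transfer of this kind should have a late transition state. It expected H4 to be close to C1 there. It expected H5 to be already displaced from N5. The forecaster guessed a value for the barrier, one for C1-H4 and one for N5-H5.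

Time for the calculation, and I fix my terms before I use them. By bond order is meant the Wiberg bond order in the IAO basis, by charge the IAO charge, at B3LYP-D3(BJ)/def2-SVP. The saddle point comes with a single imaginary frequency of 1112i cm-1. I commit to the carbon side next. C4-H4 goes from a C4-H4 distance of 1.12 Å at the reactant end of the path to a C4-H4 distance of 1.54 Å at the transition state. The new bond to H4 stands at a C1-H4 distance of 1.11 Å at the product end of the path, and the saddle point has a C1-H4 distance of 1.26 Å at the transition state. The forecast of 1.30 Å for C1-H4 is 0.04 Å longer than the calculated value and counts as a hit.

Now the nitrogen side. H5 starts from an N5-H5 distance of 1.02 Å at the reactant end of the path and comes to an N5-H5 distance of 1.15 Å at the transition state. The forecast of 1.25 Å for N5-H5 is 0.10 Å longer than the calculated value and counts as a hit. On the oxygen, I note an O2-H5 distance of 1.36 Å, against an O2-H5 distance of 0.98 Å at the product end of the path.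

Lengths alone leave me unsure how far each bond has travelled, so I turn to bond orders. The bond order of C1-H4 at the transition state, 0.62, is larger than that of O2-H5, 0.29. The bond order of N5-H5 at the transition state, 0.59, is larger than that of C4-H4, 0.32. The two heavy-atom bonds stand at a bond order of 1.46 for C4-N5 at the transition state and a bond order of 1.30 for C1-O2. Next I want the charge between the two molecules. Partner A has given up 0.39 e of charge at the transition state, and partner B has taken up 0.39 e of charge at the transition state.

I can now place the saddle point on the path. C1-H4 stands at 65% of its change in bond order at the transition state, and C4-H4 stands at 66% of its change in bond order. O2-H5 stands at 37% of its change in bond order, and N5-H5 stands at 38% of its change in bond order. On average the four forming and breaking bonds stand at 51% of their change in bond order. As for its place between the two ends, the blind forecast that the transition state would be late does not hold: the transition state is central.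

Only the energy remains, and it needs a convention. Unless something else is named, an energy here is an electronic energy at ωB97M-V/def2-TZVP on geometries from B3LYP-D3(BJ)/def2-SVP in the gas phase, and a barrier is counted from the complex of the two partners. The energy balance of the step comes out as a reaction energy in electronic energy between the minima at the two ends of the path at ωB97M-V/def2-TZVP//B3LYP-D3(BJ)/def2-SVP in the gas phase that comes to 1.0 kcal/mol. I go to the climb last. With the saddle point and the minima on both sides kept as optimised at B3LYP-D3(BJ)/def2-SVP, the barrier in electronic energy above the complex of the two partners in the gas phase comes to 28.7 kcal/mol at B3LYP-D3(BJ)/def2-SVP, 35.0 kcal/mol at M06-2X/def2-TZVP and 36.3 kcal/mol at ωB97M-V/def2-TZVP. The blind forecast of 30.0 kcal/mol for the barrier in electronic energy above the complex of the two partners at ωB97M-V/def2-TZVP//B3LYP-D3(BJ)/def2-SVP in the gas phase lies 6.3 kcal/mol under the calculated value.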